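Student: How does `C#C[C@@H](O)C=O` come apart into `[C-]#[O+]` and `C=C=CO`, and what does that cost?

Tutor: Let us start with the bonds, using the labels in `O[C@H:5]([C:7]#[CH:9])[CH:2]=[O:1]>>[O+:1]#[C-:2].O[CH:5]=[C:7]=[CH2:9]`. One bond has to be made: C9-H2 forms, which places the aldehyde hydrogen on the terminal carbon of the alkyne. Two bonds have to go: C2-H2 breaks, and C5-C2 breaks. With these two gone, C2 keeps only O1 as a neighbour, C2-O1 rises to a triple bond, and that pair leaves as `[C-]#[O+]`. The rest of the skeleton adjusts around the chain C5, C7, C9. As drawn, C7-C9 drops to a double bond, and C5-C7 rises to a double bond, which gives the cumulated pair of double bonds in `[CH2:9]=[C:7]=[CH:5]O`, with the hydroxyl group still on C5.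

Now trace the atoms that take part. H2 travels from C2 to C9, and C2 is joined to C9 through C5 and C7. So C2, H2, C9, C7 and C5 close a ring of five at the transition state, while O1 stands outside it on C2.

That leaves several questions the drawing cannot settle. How do the three bonds stand where the changes start, and what is the energy there? Where on the path does the transition state lie? Do the bonds change in a single sweep or in separate phases? And how high is the barrier?

Two conventions are needed to follow the path. On energies, what follows is electronic energy at B3LYP-D3(BJ)/def2-SVP in the gas phase wherever nothing else is named, with each barrier counted from the minimum at the reactant end of the path. On the bonds, by bond order is meant the Wiberg bond order in the IAO basis, by charge the IAO charge.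

Look at the start of the stretch, and there at the gap between H2 and C9 and at the length of the link from C5 to the carbonyl carbon: at 2% of the stretch of the path in which the bonds change the electronic energy at B3LYP-D3(BJ)/def2-SVP in the gas phase is 20.6 kcal/mol above the minimum at the reactant end of the path, with C9-H2 at 2.21 Å (bond order 0.02), C2-H2 at 1.12 Å (0.88), C5-C2 at 1.67 Å (0.82).

Next, where is the top? In the calculation, the transition state comes at 45% of the stretch of the path in which the bonds change, and judged by how far the bond changes have come, the transition state is central.

What to watch just beyond the top is the hydrogen between its two carbons, and the carbon-carbon link that is being given up: at 49% of the stretch of the path in which the bonds change the electronic energy at B3LYP-D3(BJ)/def2-SVP in the gas phase is 39.5 kcal/mol above the minimum at the reactant end of the path, with C9-H2 at 1.34 Å (bond order 0.51), C2-H2 at 1.48 Å (0.38), C5-C2 at 2.02 Å (0.40).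

As for the question of phases, along the path the bonds change in one stage.

The cost remains. The path's own summit corresponds to a barrier of 41.2 kcal/mol in electronic energy above the minimum at the reactant end of the path at B3LYP-D3(BJ)/def2-SVP in the gas phase. A single-point energy on the same geometries yields a barrier of 45.7 kcal/mol in electronic energy above the minimum at the reactant end of the path at ωB97M-V/def2-TZVP//B3LYP-D3(BJ)/def2-SVP in the gas phase.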